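`Cl[C:1]#[N+:6][N-:5]c1ccccc1.c1coc([C:3]#[CH:9])c1`

Five atoms make up the ring in which the bonds change: C1, N6 and N5 of `Cl[C:1]#[N+:6][N-:5]c1ccccc1`, and C3 and C9 of `c1coc([C:3]#[CH:9])c1`. On one side stands a chain of three atoms. C1 carries the chlorine, N5 carries the phenyl group, and N6 lies between them, with a formal positive charge on N6 and a formal negative charge on N5. On the other side, a triple bond joins C3, which carries the furan ring, to C9, which carries a hydrogen. The chlorine, the phenyl group, the furan ring and that hydrogen all stay outside the new ring as substituents. The two ends of the chain, C1 and N5, each bond to one carbon of the triple bond, and the ring closes.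

Two ways of joining are open, and what differs between them is which carbon meets which end of the chain. On the substituted carbon at nitrogen path, `Cl[C:1]#[N+:6][N-:5]c1ccccc1.c1coc([C:3]#[CH:9])c1>>Cl[c:1]1[n:6][n:5](-c2ccccc2)[c:3](-c2ccco2)[cH:9]1`, C1-C9 forms and N5-C3 forms. The furan ring then stands on the ring carbon bonded to N5, in `Cl[c:1]1[cH:9][c:3](-c2ccco2)[n:5](-c2ccccc2)[n:6]1`, and the ring runs C1, N6, N5, C3, C9. On the substituted carbon at carbon path, `Cl[C:1]#[N+:6][N-:5]c1ccccc1.c1coc([C:3]#[CH:9])c1>>Cl[c:1]1[n:6][n:5](-c2ccccc2)[cH:9][c:3]1-c1ccco1`, C1-C3 forms and N5-C9 forms. The furan ring then stands on the ring carbon bonded to C1, in `Cl[c:1]1[n:6][n:5](-c2ccccc2)[cH:9][c:3]1-c1ccco1`, and the ring runs C1, N6, N5, C9, C3. The two products hold the same atoms and differ in this sequence alone.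

Three questions stay open. At each transition state, how far apart are the atoms of the new bonds, and how far have those bonds come? How high is each barrier? And which of the two paths comes out favoured, and by how much?

Take the substituted carbon at nitrogen path. Its saddle point shows lengths of 2.34 Å for C1-C9 and 2.71 Å for N5-C3 at the transition state of the substituted carbon at nitrogen path. How far have these two bonds come? The bond orders are of Wiberg's kind, in the IAO basis, at B3LYP-D3(BJ)/def2-SVP. On that measure, C1-C9 has covered 15% of the way to its product bond order at the transition state of the substituted carbon at nitrogen path, and N5-C3 has covered 8% of the way to its product bond order.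

Now the same questions go to the other pairing of atoms. The optimised structure on the substituted carbon at carbon path has lengths of 2.41 Å for C1-C3 and 2.41 Å for N5-C9 at the transition state of the substituted carbon at carbon path. In that structure, C1-C3 has covered 15% of the way to its product bond order, and N5-C9 has covered 14% of the way to its product bond order.

What do the two saddle points come to in energy? The setting, unless another is named: electronic energy, ωB97M-V/def2-TZVP//B3LYP-D3(BJ)/def2-SVP, the gas phase, with a barrier measured from the separated molecules. With the two paths side by side, from the substituted carbon at carbon path to the substituted carbon at nitrogen path the barrier in electronic energy above the separated molecules at ωB97M-V/def2-TZVP//B3LYP-D3(BJ)/def2-SVP in the gas phase goes down by 1.5 kcal/mol, from 5.2 kcal/mol to 3.7 kcal/mol. For the fork as drawn, the substituted carbon at nitrogen path is favoured over the substituted carbon at carbon path, of the paths computed.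

What sets the two transition states apart? One question concerns how the two new bonds stand to one another on a single path, and in the calculation at the transition state of the substituted carbon at carbon path, C1-C3 and N5-C9 are about equally far along. Another concerns where each saddle point lies between the starting molecules and the product: the transition state is early in both paths.

The two paths also end in different products, and each has its own reaction energy. Here the reaction energy in electronic energy between the separate, relaxed molecules of the two sides at ωB97M-V/def2-TZVP//B3LYP-D3(BJ)/def2-SVP in the gas phase on the substituted carbon at carbon path, -118.7 kcal/mol, is lower than that on the substituted carbon at nitrogen path, -116.5 kcal/mol. A further pair of barriers comes from the geometry optimisations themselves: the barrier in electronic energy above the separated molecules at B3LYP-D3(BJ)/def2-SVP in the gas phase on the substituted carbon at carbon path, 1.7 kcal/mol, is higher than that on the substituted carbon at nitrogen path, -0.7 kcal/mol.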